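`[CH:6]#[N+:2][NH-:5].COB(OC)/[CH:3]=[CH:1]/C`

As drawn, a dimethoxyboryl group sits on C3 and a methyl group on C1 of the alkene, each of these two carbons also carries one hydrogen, and on the other partner C6 and N5 each bear one hydrogen: `[CH:6]#[N+:2][NH-:5].COB(OC)/[CH:3]=[CH:1]/C>>COB(OC)[C@@H:3]1[CH:6]=[N:2][NH:5][C@H:1]1C`. The step drawn here, read from left to right, is a 1,3-dipolar cycloaddition of a nitrile imine to an alkene. In the nitrile imine the chain runs C6, N2, N5: C6 is triple-bonded to N2, N2 carries a formal positive charge, and N5, singly bonded to N2, carries a formal negative charge. The alkene has its double bond between C3 and C1, with the boron group and the methyl group trans across it. The product is a single neutral molecule, a five-membered ring of three carbons and two adjacent nitrogens. Two bonds are new on the product side: C6-C3 forms, joining the carbon end of the nitrile imine to the boron-bearing carbon, and N5-C1 forms, joining the nitrogen end to the methyl-bearing carbon. C3-C1 drops to a single bond. C6-N2, triple on the left, stands as a double bond on the right. The formal charges on N2 and N5 are gone. No atom departs: the product holds every atom of both partners. C3 and C1 are stereocentres in the product, each drawn with a defined configuration. The comparison is of electronic energies in the gas phase; reaction energies are differences between the separate, relaxed molecules of the two sides; the geometries come from B3LYP-D3(BJ)/def2-SVP and stay the same at both levels. For this step the calculation gives a reaction energy of -60.4 kcal/mol at B3LYP-D3(BJ)/def2-SVP and of -65.9 kcal/mol at ωB97M-V/def2-TZVP: a shift of -5.5 kcal/mol. Within the class, over 323 counted steps, shifts run from -6.4 kcal/mol to -2.9 kcal/mol in eight cases of ten, with a median of -5.1 kcal/mol; among those counted, this step lies inside that span. As to a further step of the class, its reaction energy at B3LYP-D3(BJ)/def2-SVP less 5.1 kcal/mol stands for the one at ωB97M-V/def2-TZVP, give or take 2.2 kcal/mol, as far as that span reaches from the median; the margin tells how well the one level can stand in for the other in this class, not how accurate either is. This step by the rule: -60.4 kcal/mol less 5.1 kcal/mol comes to -65.5 kcal/mol; the calculation at ωB97M-V/def2-TZVP has -65.9 kcal/mol; 0.4 kcal/mol apart, inside the margin.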